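In the reactant, `C[C@H](c1ccccc1Cl)[CH:4]=[O+:5][BH-:8](C)C`, boron B8 carries two methyl groups and the hydrogen H8, and the carbon joined to C4 carries a methyl group and an ortho-chlorophenyl ring. The product is `C[C@H](c1ccccc1Cl)[CH2:4][O:5][B:8](C)C`. The step drawn here, read from left to right, is a hydride shift from boron to carbon in the Lewis adduct of a borane and a carbonyl compound. Each side is one molecule, neutral overall. The reactant is built from an aldehyde whose oxygen O5 is bound to B8, with C4 double-bonded to O5. Its drawing places a formal positive charge on O5 and a formal negative charge on B8. The carbon joined to C4 is a stereocentre, drawn with a defined configuration. The product is an alkoxyborane: O5 stands between B8, now a dimethylboryl centre, and C4, now a methylene carbon. It carries no formal charge on any atom. One bond is new on the product side, H8-C4, and one is gone, B8-H8. C4-O5 drops to a single bond in the same step. C4 bears one hydrogen in the reactant and two in the product, the former H8 among them. B8 has four bonds in the reactant and three in the product. Energies, geometries and harmonic frequencies alike come from B3LYP-D3(BJ)/def2-SVP, gas phase; in this class one molecule becomes another; both reaction energies are taken between the reactant and the product, each at its lowest located minimum, the reactant side's energy being taken off the product side's. This step has an electronic reaction energy of -46.9 kcal/mol; with zero-point energy it stands at -44.0 kcal/mol: a correction of +2.9 kcal/mol. Every vibration keeps some energy even at absolute zero, its zero-point energy; no molecule is gained or lost here, so the correction reflects stiffer or softer vibrations, not more or fewer of them. Over all 14,077 computed steps in which one molecule becomes another, whatever their class, none larger than 26 non-hydrogen atoms, the corrections centre on a median of 0.0 kcal/mol, with four in five between -0.9 kcal/mol and +1.8 kcal/mol; for a step whose class is not counted, that gives: the electronic reaction energy as it stands, margin 1.8 kcal/mol. For the 253 steps counted in this class alone the correction has a median of +2.6 kcal/mol and spans +2.1 kcal/mol to +2.8 kcal/mol in four cases of five; this step lies over that range. The finer rule puts the reaction energy with zero-point energy of a further step of the class at its electronic reaction energy plus 2.6 kcal/mol, margin 0.5 kcal/mol (how far that range reaches from its median); both margins are on the correction between the two kinds of energy, neither on the level's own error. Worked on this step, the rule by the count of molecules keeps -46.9 kcal/mol; computed: -44.0 kcal/mol; 2.9 kcal/mol apart, outside the count's margin of 1.8 kcal/mol. With the class known, -46.9 kcal/mol plus 2.6 kcal/mol comes to -44.3 kcal/mol, which leaves 0.3 kcal/mol to the computed -44.0 kcal/mol, inside the class's margin of 0.5 kcal/mol; here the class's rule comes nearer; since the class's margin is the longer side of the class's range, a step beyond the end nearer the median can still lie inside that margin.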